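Bonds to sort out in `COC(OC)[C:6](=[CH2:3])[CH2:4][O:9][C:1](OC)=[S:7]>>COC(OC)[C:6]([CH2:3][S:7][C:1](OC)=[O:9])=[CH2:4]`: S7-C3 has to form and O9-C4 has to break. The step drawn here, read from left to right, is a [3,3] rearrangement of an O-allylic thiono compound to the S-allylic thiolo compound, drawn as one step. The reactant `[CH2:3]=[C:6]([CH2:4][O:9][C:1](=[S:7])OC)C(OC)OC` has C1 as a thiocarbonyl carbon, with a double bond to S7, a single bond to O9 and a methoxy group as its third substituent. O9 links C1 to the methylene carbon C4. C4 is bonded to C6, and C6 has a double bond to the terminal methylene carbon C3. C6 also carries a dimethoxymethyl group, a carbon with one hydrogen and two methoxy groups. In the product `[CH2:4]=[C:6]([CH2:3][S:7][C:1](=[O:9])OC)C(OC)OC`, sulfur links C1 to C3, and C1 is a carbonyl carbon. Around C1, S7-C1 drops to a single bond and C1-O9 rises to a double bond. Along the carbon chain, C6-C3 drops to a single bond and C4-C6 rises to a double bond. C4 is the terminal methylene carbon of the product, and C3 is the methylene carbon attached to sulfur. Every structure stays as optimised in the gas phase; a solvent model changes the energy alone; every barrier here is an electronic energy at B3LYP-D3(BJ)/def2-SVP; each barrier stands above the reactant at its lowest located minimum. This step's barrier is 24.9 kcal/mol in the gas phase and 23.5 kcal/mol in a conductor-like polarizable continuum model of acetonitrile, and the shift is -1.4 kcal/mol. Taking the 367 counted steps of the class together, this change of medium moves the barrier by -1.6 kcal/mol in the median; -2.5 kcal/mol to -0.5 kcal/mol covers eight of ten steps; this step, itself counted, lies within that span. If a further step of this class is in question, take 1.6 kcal/mol off the value in the gas phase, and the result estimates that step's barrier in the conductor-like model of acetonitrile; the margin that goes with the estimate is 1.1 kcal/mol, the span's greatest distance from the median; the margin takes up the spread of the shift: how near a continuum model comes to a real solvent is another matter; more than half of the median shift is margin here (1.1 kcal/mol of 1.6 kcal/mol): the direction carries to a further step, the size much less so. Worked through for this step, 24.9 kcal/mol less 1.6 kcal/mol equals 23.3 kcal/mol; in the conductor-like model of acetonitrile the calculation finds 23.5 kcal/mol, a distance of 0.2 kcal/mol, inside the margin; without the 1.6 kcal/mol of the rule the gap is 1.4 kcal/mol.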